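In the reaction `COC(=O)c1ccc([C@@H:4]2[CH:9]=[CH:3][CH2:5][O:6][S@@:1]2=O)cc1>>COC(=O)c1ccc(/[CH:4]=[CH:9]\[CH:3]=[CH2:5])cc1.O=[S:1]=[O:6]`, two bonds have to break, C4-S1 and C5-O6, and no pair of atoms that starts apart ends up bonded. The other changes are changes of bond order between atoms that stay connected: C4-C9 rises to a double bond, C3-C5 rises to a double bond, O6-S1 rises to a double bond, and C9-C3 drops to a single bond. The starting structure is a six-membered ring of S1, C4, C9, C3, C5 and O6, with one carbon-carbon double bond between C9 and C3. S1 carries a further oxygen outside the ring, and C4 carries a hydrogen and the aryl ring. Cutting C4-S1 and C5-O6 splits the six-membered ring into two fragments: C4, C9, C3 and C5 form a chain of four carbons, and S1 forms the other fragment with its two oxygens, O6 and the further one. The carbon chain leaves as the diene `[CH2:5]=[CH:3]/[CH:9]=[CH:4]\c1ccc(C(=O)OC)cc1`, and the sulfur fragment leaves as sulfur dioxide, `O=[S:1]=[O:6]`. The count of bonds balances: two single bonds and one double bond are lost, and three double bonds appear. The aryl ring stays on C4, at one end of the diene, and C5 is a methylene carbon on both sides of the reaction. As drawn, the double bond C4-C9 of the diene has the aryl ring and C3 on the same side. C4 and S1 are stereocentres in the starting structure, and neither is one in the products. The methyl ester stands para to the ring carbon bearing C4, and none of its bonds changes in this step. At the saddle point the reacting atoms form a ring of six atoms, and the shape is exo. How high is the barrier to this change? Each number in a solvent rests on single points at the gas-phase geometries, in electronic energy at B3LYP-D3(BJ)/def2-SVP, and is set against the gas phase; the barrier is counted from the minimum at the reactant end of the path; up to 0.5 kcal/mol counts as about the same. In the calculation the step has a barrier of 22.3 kcal/mol in the gas phase. The conductor-like model leaves the barrier unchanged to the tenth of a kcal/mol in acetonitrile and leaves it unchanged to the tenth of a kcal/mol in toluene: both count as about the same as in the gas phase. SMD raises the barrier by 0.1 kcal/mol in acetonitrile and raises it by 0.2 kcal/mol in toluene: both count as about the same as in the gas phase. For each solvent the two continuum models, the conductor-like one and SMD, give barriers within 0.5 kcal/mol of each other. By charge is meant the IAO charge. The labelled atoms are C4, the ring carbon bearing the aryl group; C9 and C3, the two carbons of the ring double bond; C5, the ring methylene carbon; O6, the ring oxygen; and S1, the ring sulfur, and at them C4-S1 and C5-O6 break, C4-C9, C3-C5 and O6-S1 each rise to a double bond, and C9-C3 drops to a single bond. Signs aside, the labelled atoms bear about as much charge at the transition state as at the reactant end of the path. In every 100 steps computed alike whose labelled atoms bear about as much charge, signs aside, at the transition state, acetonitrile in the conductor-like model lowers the barrier in 46, raises it in 18 and leaves it about the same in 36: this step belongs to the 36 with about the same barrier; in SMD acetonitrile leaves this step's barrier about the same. On the same geometries the more reliable ωB97M-V/def2-TZVP puts this step's gas-phase barrier about 9 kcal/mol higher than B3LYP-D3(BJ)/def2-SVP does, which would make it about 31 kcal/mol.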